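What exactly happens to the atoms of this molecule, bond by bond?

Read the groups off the drawing, `C[N+:4](C)([C@H:8](C1CC1)[CH:6]=[CH2:9])[O-:7]>>C[N:4](C)[O:7][CH2:9]/[CH:6]=[CH:8]/C1CC1`. The step drawn here, read from left to right, is a [2,3]-Meisenheimer rearrangement of an allylic amine oxide.

On the left stands one neutral molecule that carries two formal charges: N4 is positive, and O7, bonded to it, is negative. Two methyl groups sit on N4, which holds four bonds in all. One of those four goes to C8, a stereocentre as drawn, and C8 bears a cyclopropyl group. Next to C8 lies C6, joined by a double bond to C9, a terminal methylene carbon. O7 and C9 share no bond on this side.

On the right stands one neutral molecule with no formal charges at all. O7 now bridges N4 and C9, and a chain of three carbons runs from C9 through C6 to C8.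

C9-O7 forms, and it is the new bond of the step. C8-N4 breaks, which leaves N4 with three bonds. C9-C6 drops to a single bond. C6-C8 rises to a double bond, drawn trans, and C8 is a stereocentre no longer. O7 holds one bond on the left and two on the right, both of them single.

A single level serves throughout, B3LYP-D3(BJ)/def2-SVP in the gas phase, for geometries and harmonic frequencies too; the two reaction energies told here are taken between the reactant and the product, each at its lowest located minimum, as the product side's energy less the reactant side's; in this class one molecule becomes another. A correction of -0.3 kcal/mol leads from this step's reaction energy of -17.2 kcal/mol in electronic energy to -17.5 kcal/mol with zero-point energy. Zero-point energy is what vibrations hold even at absolute zero, and the correction is its change from the reactant side to the product side; no molecule is gained or lost here, so the correction reflects stiffer or softer vibrations, not more or fewer of them. Over 17,607 computed steps of every class in which one molecule becomes another (up to 26 non-hydrogen atoms), the corrections centre on a median of 0.0 kcal/mol, with four in five between -0.9 kcal/mol and +1.9 kcal/mol; where no class is known, the rule by the count of molecules adds nothing to the electronic reaction energy; keep a margin of 1.9 kcal/mol. In this class by itself 91 steps are counted: a median correction of -0.6 kcal/mol, with four in five from -1.0 kcal/mol to -0.1 kcal/mol; this step lies inside that range. The class's rule gives a further step's reaction energy with zero-point energy as its electronic reaction energy less 0.6 kcal/mol, and its margin is 0.5 kcal/mol (how far that range reaches from its median: at least four in five of the counted steps stay within that margin); neither margin says how accurate a reaction energy is at this level: each measures the spread of the correction; 0.5 kcal/mol on a median correction of 0.6 kcal/mol: more than half: what the class adds for a further step is the direction of the correction more than a number. Here the rule by the count of molecules leaves -17.2 kcal/mol as it stands, and the calculation gives -17.5 kcal/mol: a gap of 0.3 kcal/mol, inside that rule's margin of 1.9 kcal/mol. By the class's median, -17.2 kcal/mol less 0.6 kcal/mol, the estimate for this step is -17.8 kcal/mol: a gap of 0.3 kcal/mol to the computed -17.5 kcal/mol, inside the class's margin of 0.5 kcal/mol; here the two rules come equally near.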